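The diene `CC[C:8]1=[CH:3][CH:6]=[CH:4]C1` is a five-membered carbon ring with two double bonds, one between C8 and C3 and one between C6 and C4. Its two termini differ as drawn: C8 carries an ethyl group, whereas C4 carries a hydrogen. Both termini are joined to the ring methylene, the one ring atom outside the diene. The aldehyde `C1COC([CH:5]=[O:2])O1` has C5 double-bonded to O2. C5 also carries a hydrogen and a dioxolane ring, a saturated five-membered ring with two oxygens, attached through the carbon between those oxygens. The ethyl group thus sits on one reacting terminus, and the dioxolane ring sits on the reacting carbon of the aldehyde.

The aldehyde can add across the diene in two orientations. In the meta orientation, drawn for the endo case as `CC[C:8]1=[CH:3][CH:6]=[CH:4]C1.C1COC([CH:5]=[O:2])O1>>CC[C@:8]12C[C@H:4]([CH:6]=[CH:3]1)[C@H:5](C1OCCO1)[O:2]2`, C4-C5 forms and C8-O2 forms. In the ortho orientation, drawn for the endo case as `CC[C:8]1=[CH:3][CH:6]=[CH:4]C1.C1COC([CH:5]=[O:2])O1>>CC[C@@:8]12C[C@@H:4]([CH:6]=[CH:3]1)[O:2][C@H:5]2C1OCCO1`, C8-C5 forms and C4-O2 forms. Either way two bonds form and C5-O2 drops to a single bond. Within the old diene, C3-C6 rises to a double bond, while C8-C3 and C6-C4 drop to single bonds. Each orientation then divides by the name of its transition state, endo or exo. The four products are `CC[C@@]12C=C[C@@H](C1)[C@H](C1OCCO1)O2` on the endo meta path, `CC[C@@]12C=C[C@@H](C1)[C@@H](C1OCCO1)O2` on the exo meta path, `CC[C@]12C=C[C@H](C1)O[C@H]2C1OCCO1` on the endo ortho path and `CC[C@]12C=C[C@H](C1)O[C@@H]2C1OCCO1` on the exo ortho path. At each of the four transition states the reacting atoms form a ring of six atoms.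

The forecaster reasoned that C5 would bond to a diene terminus ahead of the oxygen and leave positive charge on the rest of the diene. The forecaster reasoned that attack of C5 on C4 would leave that charge on C6 and C8, where the ethyl group should support it. It thought that the meta paths would also put the small oxygen on the ethyl-bearing carbon. The forecaster expected that the ortho paths would reverse both points and that both would lie above both meta paths. The forecaster judged that the saturated ring on C5 would offer the diene no attraction in the endo arrangement. The forecaster argued that endo placement should carry a penalty with nothing to offset it. Its ranking would run from exo meta through endo meta and exo ortho to endo ortho.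

Unless something else is named, barriers are counted from the separated molecules and given in electronic energy, in the gas phase, at ωB97M-V/def2-TZVP//B3LYP-D3(BJ)/def2-SVP. Concerning the four barriers, the blind forecast that the barriers would rise in the order the exo meta path, the endo meta path, the exo ortho path and the endo ortho path does not hold: in rising order of the barrier in electronic energy above the separated molecules at ωB97M-V/def2-TZVP//B3LYP-D3(BJ)/def2-SVP in the gas phase: the endo meta path, 10.7 kcal/mol; the exo meta path, 11.9 kcal/mol; the endo ortho path, 13.6 kcal/mol; the exo ortho path, 15.7 kcal/mol.

The two meta paths share their new bonds and differ by their endo or exo name. For this pair, the endo meta path is favoured over the exo meta path, of the paths computed. In the calculation, the barrier in electronic energy above the separated molecules at ωB97M-V/def2-TZVP//B3LYP-D3(BJ)/def2-SVP in the gas phase of the endo meta path lies 1.2 kcal/mol below that of the exo meta path. Across the change of orientation, the barrier in electronic energy above the separated molecules at ωB97M-V/def2-TZVP//B3LYP-D3(BJ)/def2-SVP in the gas phase of the endo meta path lies 2.9 kcal/mol below that of the endo ortho path. For the remaining member of the ortho pair, the barrier in electronic energy above the separated molecules at ωB97M-V/def2-TZVP//B3LYP-D3(BJ)/def2-SVP in the gas phase of the endo meta path lies 5.0 kcal/mol below that of the exo ortho path.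

What distinguishes the four saddle points? Two bonds form at each, and the question is how far each has come. The bond orders are of Wiberg's kind, in the IAO basis, at B3LYP-D3(BJ)/def2-SVP. The transition state is central in all four paths. On the meta side, C4-C5 stands at 54% of its change in bond order at the transition state of the endo meta path, and C8-O2 stands at 27% of its change in bond order. For the exo partner, C4-C5 stands at 54% of its change in bond order at the transition state of the exo meta path, and C8-O2 stands at 27% of its change in bond order. Turning to the ortho bonds, C8-C5 stands at 53% of its change in bond order at the transition state of the endo ortho path, and C4-O2 stands at 33% of its change in bond order. The exo ortho path has its own pair: C8-C5 stands at 53% of its change in bond order at the transition state of the exo ortho path, and C4-O2 stands at 35% of its change in bond order. One figure per path sets the four saddle points side by side: in rising order of the synchronicity at the transition state: the endo meta path, 0.66, and the exo meta path, 0.67, about the same; the endo ortho path, 0.76, and the exo ortho path, 0.80, about the same.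

A second set of barriers comes from the level that supplied the geometries. The endo meta path has a 6.0 kcal/mol barrier in electronic energy above the separated molecules at B3LYP-D3(BJ)/def2-SVP in the gas phase on the endo meta path. The exo meta path has a 7.0 kcal/mol barrier in electronic energy above the separated molecules at B3LYP-D3(BJ)/def2-SVP in the gas phase on the exo meta path. The endo ortho path has a 9.2 kcal/mol barrier in electronic energy above the separated molecules at B3LYP-D3(BJ)/def2-SVP in the gas phase on the endo ortho path. The exo ortho path has a 10.8 kcal/mol barrier in electronic energy above the separated molecules at B3LYP-D3(BJ)/def2-SVP in the gas phase on the exo ortho path.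

Next come the products: in rising order of the reaction energy in electronic energy between the separate, relaxed molecules of the two sides at ωB97M-V/def2-TZVP//B3LYP-D3(BJ)/def2-SVP in the gas phase: the exo meta path, -19.3 kcal/mol, and the endo meta path, -18.6 kcal/mol, about the same; the exo ortho path, -16.7 kcal/mol, and the endo ortho path, -16.2 kcal/mol, about the same. Does the reaction energy go along with the barrier here? Among the four paths, in every pair that differs in both, the lower barrier in electronic energy above the separated molecules at ωB97M-V/def2-TZVP//B3LYP-D3(BJ)/def2-SVP in the gas phase goes with the lower reaction energy between the separate, relaxed molecules of the two sides; in two further pairs the barrier differs though the reaction energy does not.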